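The bonds to make and break are read from `Clc1cccc([C:7]2=[CH:6][CH2:5][CH:8]=[CH:3][CH2:4]2)c1>>Clc1cccc(-[c:7]2[cH:6][cH:5][cH:8][cH:3][cH:4]2)c1.[H][H]`: H5-H4 forms, while H5-C5 and C4-H4 break. The step drawn here, read from left to right, is a loss of dihydrogen from a cyclohexa-1,4-diene to an arene. The reactant is a six-membered carbon ring that bears a meta-chlorophenyl group at C7, and its ring atoms run C7, C6, C5, C8, C3, C4 and back to C7. C5 and C4 are the two methylene carbons of this ring, and they stand across the ring from each other. C5 lies between C6 and C8 and carries H5 beside a second hydrogen. C4 lies between C7 and C3 and carries H4 beside a second hydrogen, and its neighbour C7 is the carbon with the aryl group. The reactant draws C6-C7 and C3-C8 as double bonds and C5-C6, C5-C8, C7-C4 and C4-C3 as single bonds; in the product these six bonds make up a benzene ring. The product side holds two molecules. One is a biphenyl with a single chlorine, meta to the bond between its two rings, and with one hydrogen each on C5 and C4. The other is dihydrogen, made up of H5 and H4. By reaction energy is meant the difference between the separate, relaxed molecules of the two sides; both levels are run on one set of geometries, from B3LYP-D3(BJ)/def2-SVP; the comparison is of electronic energies in the gas phase. The reaction energy of this step is -1.6 kcal/mol at B3LYP-D3(BJ)/def2-SVP, -3.7 kcal/mol at B3LYP-D3(BJ)/def2-TZVP, a shift of -2.1 kcal/mol. Within the class, over 117 counted steps, shifts run from -2.1 kcal/mol to -1.6 kcal/mol in eight cases of ten, with a median of -1.9 kcal/mol; among those counted, this step lies at the lower end of that span. For a further step in this class, the reaction energy at B3LYP-D3(BJ)/def2-TZVP is estimated as the one at B3LYP-D3(BJ)/def2-SVP less 1.9 kcal/mol, give or take 0.3 kcal/mol, that span's farthest reach from its median; what the margin covers is the shift's spread among the counted steps, not the error of either level. For this step the rule yields -1.6 kcal/mol less 1.9 kcal/mol, that is -3.5 kcal/mol; the value computed at B3LYP-D3(BJ)/def2-TZVP is -3.7 kcal/mol, 0.2 kcal/mol away, inside the margin.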